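Begin with the groups on the reacting atoms, as this step draws them: `Fc1ccccc1[C:9]#[N+:4][S-:1].FC(F)(F)[C:8]#[CH:7]>>Fc1ccccc1-[c:9]1[n:4][s:1][cH:7][c:8]1C(F)(F)F`. The step drawn here, read from left to right, is a 1,3-dipolar cycloaddition of a nitrile sulfide to an alkyne.

What do you have on the left? One molecule is `Fc1ccccc1[C:9]#[N+:4][S-:1]`, a chain of C9, N4 and S1 with a triple bond C9-N4, a formal positive charge on N4 and a formal negative charge on S1. What sits at its ends? C9 carries a phenyl ring, and that ring has a fluorine on the carbon next to the point of attachment. S1 is the bare end of the chain, with no group on it. The other molecule is `[CH:7]#[C:8]C(F)(F)F`, an alkyne with the triple bond C8-C7. Here C8 carries the trifluoromethyl group and C7 carries one hydrogen.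

And on the right? The product is one neutral molecule, `Fc1ccccc1-[c:9]1[n:4][s:1][cH:7][c:8]1C(F)(F)F`, an isothiazole: a five-membered ring of one sulfur, one nitrogen and three carbons. Which bonds are new? Two bonds form. C9-C8 is the new bond that joins the carbon bearing the fluorophenyl ring to the carbon bearing the trifluoromethyl group. S1-C7 is the new bond that joins sulfur to the hydrogen-bearing end of the alkyne. What is gone? Both triple bonds: C9-N4 and C8-C7 are drawn as ring bonds in the product. The two formal charges are gone as well.

The two reaction energies told here are taken between the separate, relaxed molecules of the two sides, as the product side's energy less the reactant side's; energies, geometries and harmonic frequencies alike come from B3LYP-D3(BJ)/def2-SVP, gas phase; throughout this class two molecules become one. This step's reaction energy: -84.1 kcal/mol in electronic energy, -80.2 kcal/mol with zero-point energy; the correction is +3.9 kcal/mol. Zero-point energy is what vibrations hold even at absolute zero; two molecules end as one, so free motion has turned into further vibrations, and the product side holds more zero-point energy. Class aside, over 22,029 computed steps in which two molecules become one, none larger than 28 non-hydrogen atoms, the corrections centre on a median of +4.5 kcal/mol, with four in five between +3.4 kcal/mol and +5.6 kcal/mol; a step of an unknown class can go by this: add 4.5 kcal/mol to its electronic reaction energy, give or take 1.1 kcal/mol. That margin comes from the classes counted, most of them cycloadditions, and holds less often outside them. The 396 steps counted for this class have their median correction at +4.1 kcal/mol, and four in five of the corrections lie between +3.6 kcal/mol and +4.8 kcal/mol; this step's own correction lies inside that range. On a further step of the class the estimate of the reaction energy with zero-point energy is its electronic reaction energy plus 4.1 kcal/mol, give or take 0.7 kcal/mol, that range's farthest reach from its median; such a margin covers the correction alone and says nothing of how accurate either reaction energy is. For this step the count of molecules alone leads to -79.6 kcal/mol, the calculation to -80.2 kcal/mol: a gap of 0.6 kcal/mol, inside the count's margin of 1.1 kcal/mol. With the class known, -84.1 kcal/mol plus 4.1 kcal/mol comes to -80.0 kcal/mol, which leaves 0.2 kcal/mol to the computed -80.2 kcal/mol, inside the class's margin of 0.7 kcal/mol; of the two the class's rule lands nearer.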